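Start at the reactant end of the path, with the bridged ring just as drawn, and read the step from left to right: `COC(=O)[C:6]1=[C:3](N(C)C(C)=O)[C@@H:7]2O[C@H:1]1[CH:8]=[CH:9]2>>COC(=O)[c:6]1[c:3](N(C)C(C)=O)[cH:7]o[cH:1]1.[CH:9]#[CH:8]`. The step drawn here, read from left to right, is a retro-Diels-Alder loss of an alkyne from a 7-oxanorbornadiene to a furan.

The reactant is a six-membered carbon ring with one oxygen bridging across it. The bridging oxygen is bonded to C1 and C7, and each of those two carbons carries one hydrogen. C1 is joined to C6 and C8, and C7 is joined to C3 and C9. Between C3 and C6 lies one double bond, and between C8 and C9 lies the other. C6 carries the methyl ester group. C3 carries the nitrogen of an amide, and that nitrogen holds a methyl group and an acetyl group. C8 and C9 carry one hydrogen each and nothing else.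

Comparing the two sides of the arrow tells what has to happen. Two bonds break, C7-C9 and C1-C8. The pair C8 and C9 leaves as `[CH:9]#[CH:8]`. C1, C6, C3, C7 and the oxygen stay bonded to one another and end up as the furan `COC(=O)[c:6]1[cH:1]o[cH:7][c:3]1N(C)C(C)=O`, which carries the ester and the amide. In the drawing, C7-C3 and C6-C1 rise to double bonds, C3-C6 drops to a single bond, and C8-C9 rises to a triple bond.

For all that comes next, energies are given in electronic energy at B3LYP-D3(BJ)/def2-SVP in the gas phase, unless something else is named, and a barrier is counted from the minimum at the reactant end of the path. For the bonds, by bond order is meant the Wiberg bond order in the IAO basis, by charge the IAO charge.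

The atoms to look at are C7 with C9 and C1 with C8. 4% into the stretch of the path in which the bonds change, the electronic energy at B3LYP-D3(BJ)/def2-SVP in the gas phase stands at 7.3 kcal/mol above the minimum at the reactant end of the path; C7-C9 is 1.68 Å long (bond order 0.90), C1-C8 is 1.65 Å long (0.91).

Where along the path does the transition state lie? The transition state comes at 54% of the stretch of the path in which the bonds change. Judged by how far the bond changes have come, the transition state is late.

What do C7-C9 and C1-C8 look like there? 54% into the stretch of the path in which the bonds change, the electronic energy at B3LYP-D3(BJ)/def2-SVP in the gas phase stands at 41.6 kcal/mol above the minimum at the reactant end of the path; C7-C9 is 2.20 Å long (bond order 0.36), C1-C8 is 2.12 Å long (0.40).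

How high is that transition state? The calculation finds a barrier in electronic energy above the minimum at the reactant end of the path at B3LYP-D3(BJ)/def2-SVP in the gas phase that comes to 41.6 kcal/mol. Right beside it stands a barrier in electronic energy above the minimum at the reactant end of the path at ωB97M-V/def2-TZVP//B3LYP-D3(BJ)/def2-SVP in the gas phase that comes to 46.1 kcal/mol.

Further along the path, C7 with C9 and C1 with C8 are again the atoms to read. 97% into the stretch of the path in which the bonds change, the electronic energy at B3LYP-D3(BJ)/def2-SVP in the gas phase stands at 26.7 kcal/mol above the minimum at the reactant end of the path; C7-C9 is 2.61 Å long (bond order 0.05), C1-C8 is 2.56 Å long (0.06). At 97% of that stretch the path is not yet at its end: the energy there lies 12.3 kcal/mol above the minimum at the product end of the path. The whole step comes with a 14.4 kcal/mol reaction energy in electronic energy between the minima at the two ends of the path at B3LYP-D3(BJ)/def2-SVP in the gas phase.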